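`c1cncc([C:8]([CH:2]=[C:1]=[O:7])=[O:6])c1.C[C:4](C(F)(F)F)=[O:10]`

A pyridine ring sits on the carbonyl carbon C8 of `c1cncc([C:8]([CH:2]=[C:1]=[O:7])=[O:6])c1`, whose oxygen is O6, and C8 is bonded to C2, the hydrogen-bearing end of the ketene unit, with C1 as its central carbon and O7 as its terminal oxygen. C4, the carbonyl carbon of the ketone `C[C:4](C(F)(F)F)=[O:10]`, carries a methyl group and a trifluoromethyl group, and O10 is its oxygen. The product side is the single molecule `C[C@:4]1(C(F)(F)F)[O:6][C:8](c2cccnc2)=[CH:2][C:1](=[O:7])[O:10]1`. The step drawn here, read from left to right, is a [4+2] cycloaddition of an alpha-oxoketene with a carbonyl compound to a 1,3-dioxin-4-one. Two molecules stand on the left of the arrow and one on the right. Two bonds form: O6-C4 joins the keto oxygen of the ketene to the carbonyl carbon of the ketone, and C1-O10 joins the central ketene carbon to the ketone oxygen. No bond is drawn as cut outright; the rest of the change lies in bonds that alter their drawn multiplicity. C4-O10 drops to a single bond, O6-C8 drops to a single bond, and C2-C1 drops to a single bond. C8-C2 rises to a double bond. The product contains one six-membered ring with two oxygen atoms in it. Its sequence is O6, C8, C2, C1, O10, C4. C4 is now a ketal carbon bearing O6 and O10, and it is a stereocentre, drawn with one configuration. C1 is now the carbonyl carbon of a cyclic ester, with O10 as its ring oxygen. C8 is now an alkene carbon that holds the pyridine ring, and O6 is an enol ether oxygen. Both reaction energies are taken between the separate, relaxed molecules of the two sides, the reactant side's energy being taken off the product side's; the level is B3LYP-D3(BJ)/def2-SVP in the gas phase, for geometries and harmonic frequencies too; throughout this class two molecules become one. For this step the calculation gives a reaction energy of -32.8 kcal/mol in electronic energy and of -28.5 kcal/mol with zero-point energy: its correction is +4.3 kcal/mol. Every vibration keeps some energy even at absolute zero, its zero-point energy; where two molecules join, part of their translation and rotation turns into new vibrations, which add to the product side's zero-point energy. Whatever the class, over 22,029 computed steps in which two molecules become one, the largest with 28 non-hydrogen atoms, the correction has a median of +4.5 kcal/mol, and four in five lie between +3.4 kcal/mol and +5.6 kcal/mol; so a step of no known class is estimated by its electronic reaction energy plus 4.5 kcal/mol, with 1.1 kcal/mol as the margin. That margin comes from the classes counted, most of them cycloadditions, and holds less often outside them. Among 473 counted steps of this class the median correction is +5.1 kcal/mol; +4.4 kcal/mol to +6.4 kcal/mol holds four in five; this step's own correction lies under that range. With the class known, add 5.1 kcal/mol to a further step's electronic reaction energy to get the one with zero-point energy, with a margin of 1.3 kcal/mol, as far as that range reaches from the median; both margins are on the correction between the two kinds of energy, neither on the level's own error. For this step the count of molecules alone leads to -28.3 kcal/mol, the calculation to -28.5 kcal/mol: a gap of 0.2 kcal/mol, inside the count's margin of 1.1 kcal/mol. By the class's rule the estimate is -32.8 kcal/mol plus 5.1 kcal/mol, or -27.7 kcal/mol: a gap of 0.8 kcal/mol to the computed -28.5 kcal/mol, inside that rule's margin of 1.3 kcal/mol; of the two the rule by the count of molecules lands nearer; since the class's margin is the longer side of the class's range, a step beyond the end nearer the median can still lie inside that margin.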